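Student: Which bonds change in `C[C@H:8]1[CH:7]=[C:1](c2ccccn2)[CH2:6][N:5]=[N:4]1>>C/[CH:8]=[CH:7]/[C:1](c1ccccn1)=[CH2:6].[N:5]#[N:4]`, and how high is the barrier of this step?

Tutor: The bonds to be broken are C8-N4 and C6-N5, and the bonds to be made are second or third bonds between atoms already joined. The step drawn here, read from left to right, is a retro-Diels-Alder loss of dinitrogen from a 3,6-dihydropyridazine to a diene. Look at the reactant: it is a six-membered ring of C1, C6, N5, N4, C8 and C7, with one double bond between N5 and N4 and another between C7 and C1. C6 is a methylene carbon, bonded to N5 and C1. C8 is a stereocentre: it carries a methyl group and one hydrogen, and it is bonded to N4 and C7. C7 carries one hydrogen. C1 carries a pyridine ring, attached through the ring carbon next to the pyridine nitrogen. On the product side, N5 and N4 leave as dinitrogen, with a triple bond between them. The other product is an open-chain diene. In it, C8-C7 rises to a double bond, drawn trans; C1-C6 rises to a double bond, with C6 as a methylene end; and C7-C1 drops to a single bond.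

Barriers are heights above the reactant at its lowest located minimum; the structures are the gas-phase ones throughout, and a solvent model is laid on them in single-point calculations; every barrier here is an electronic energy at B3LYP-D3(BJ)/def2-SVP. From the gas phase to a conductor-like polarizable continuum model of toluene this step's barrier goes from 9.7 kcal/mol to 10.6 kcal/mol: a change of +0.9 kcal/mol. Among the steps counted for the class, 345 in all, a median shift of +1.0 kcal/mol is found, and a span of +0.5 kcal/mol to +1.2 kcal/mol for eight of ten; this step belongs to those counted and lies within that span. When a further step of the class is taken up, the class's rule gives that step's barrier in the conductor-like model of toluene as the one in the gas phase plus 1.0 kcal/mol, in most cases within 0.5 kcal/mol, the farthest that the span runs from its median; the margin speaks of the shift alone and leaves open whether the continuum model is right. Carried out on this step, the rule gives 9.7 kcal/mol plus 1.0 kcal/mol, that is 10.7 kcal/mol; in the conductor-like model of toluene the calculation finds 10.6 kcal/mol, so that 0.1 kcal/mol lies between the two, inside the margin; had nothing been added, 0.9 kcal/mol would lie between the two.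

How often such an estimate holds was counted on some computed cases of the class; for further cases it may hold less often.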